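The isopropyl member: `CC(C)[C:5]#[N+:4][O-:2].CC[C:1]#[C:9]C>>CC[c:1]1[c:5](C(C)C)[n:4][o:2][c:9]1C`. The cyclopropyl member: `C1CC1[C:5]#[N+:4][O-:2].CC[C:1]#[C:9]C>>CC[c:1]1[c:5](C2CC2)[n:4][o:2][c:9]1C`.

The two reactions shown share their class: either one, taken from left to right as drawn, is a 1,3-dipolar cycloaddition of a nitrile oxide to an alkyne.

Both the isopropyl member and the cyclopropyl member have the same alkyne on the left-hand side, with an ethyl group on C1 and a methyl group on C9. Its partner on that side is in both cases a nitrile oxide, the chain C5, N4, O2, with a triple bond C5-N4, a formal plus charge on N4 and a formal minus charge on O2. The right-hand side of each holds one molecule, an isoxazole, whose five-membered ring runs C1, C5, N4, O2, C9 and closes back on C1. That side has two bonds that the left-hand side lacks: C5-C1 forms and O2-C9 forms. The triple bonds C5-N4 and C1-C9 are gone as triple bonds; each of these atom pairs stays bonded within the ring. The formal charges on N4 and O2 are absent on the right-hand side. The one group that is changed is the substituent on C5: isopropyl in the isopropyl member, cyclopropyl in the cyclopropyl member. On each side it sits directly on C5, an atom whose bonds change: on the left the nitrile oxide carbon, on the right the ring carbon between C1 and N4.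

What is compared throughout is the electronic reaction energy in the gas phase; for both members the reaction energy is taken between the separate, relaxed molecules of the two sides, right-hand side less left-hand side; the structures of reactants and products were optimised once, at B3LYP-D3(BJ)/def2-SVP, and both levels use them; reaction energies are ranked with their signs, the more negative being the lower, and not ranked at 1.0 kcal/mol or less apart.

Taken at M06-2X/def2-TZVP, the reaction energy is -77.0 kcal/mol in the isopropyl member's case and -78.3 kcal/mol in the cyclopropyl member's; the cyclopropyl member's reaction energy is the lower of the two, by 1.3 kcal/mol.

The isopropyl member has a reaction energy of -82.6 kcal/mol at ωB97M-V/def2-TZVP, the cyclopropyl member one of -83.9 kcal/mol: the cyclopropyl member is lower in reaction energy by 1.3 kcal/mol.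

The difference, the cyclopropyl member's reaction energy less the isopropyl member's, is what a formal exchange would cost or give: the cyclopropyl member's reaction forwards together with the isopropyl member's backwards.

Between M06-2X/def2-TZVP and ωB97M-V/def2-TZVP the shifts in reaction energy are -5.6 kcal/mol for the isopropyl member, -5.6 kcal/mol for the cyclopropyl member; the difference is -1.3 kcal/mol both times: unchanged to the tenth.

In this class, where 245 pairs of 172 reactions are counted, the median shift of a reaction energy is 4.9 kcal/mol in size, the median change of a difference 0.2 kcal/mol; eight in ten differences change by 0.6 kcal/mol or less; for the 154 pairs that can be ranked at M06-2X/def2-TZVP, the ranking at ωB97M-V/def2-TZVP is the same in 141, reversed in none and too close to call in 13; this pair is one of the pairs counted for the class.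

In the case of one more pair from this class, the difference at M06-2X/def2-TZVP serves as the estimate at ωB97M-V/def2-TZVP, to within 0.6 kcal/mol eight times out of ten; of the 154 ranked pairs the ranking survives in 141; single reaction energies are shifted at least twice as much, 4.9 kcal/mol against 0.2 kcal/mol in the median; the 0.6 kcal/mol reflects how the differences scatter, not how accurate either level is.

The rule holds exactly here: the difference is the same to the tenth at both settings; the cyclopropyl member stays the lower member, at M06-2X/def2-TZVP and at ωB97M-V/def2-TZVP.

How often such an estimate holds was counted on some computed cases of the class; for further cases it may hold less often.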